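Take nothing on trust, and begin at the reactant end of the path, where the drawing alone can be read. The reaction as drawn is `CC[C+]([CH:1]=[CH2:3])/[CH:6]=[CH:8]/F>>CCC1=[CH:6][C@@H:8](F)[CH2:3][CH+:1]1`. On the left, a central carbon with a formal positive charge carries an ethyl group and two arms. In one arm, C1 is double-bonded to the methylene end C3. In the other, C6 is double-bonded to C8, and C8 bears a fluorine. C3 and C8 are the two ends of the chain, and on the left they share no bond.

The right side is drawn with a five-membered ring. Walk around it: the central carbon, C6, C8, C3, C1, and back to the central carbon. C1 and C6 are bonded to the central carbon on both sides of the arrow. The fluorine stays on C8, which now has a defined configuration. The formal positive charge now stands on C1, and the double bond on the right joins the ethyl-bearing carbon to C6.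

So the ledger of the drawing is short. C3-C8 forms. C3-C1 drops to a single bond. C6-C8 drops to a single bond. As drawn, from left to right, this step is a 4 pi electrocyclic ring closure of a pentadienyl cation.

The drawing ends there, and the calculation has to carry the rest. Charges are IAO charges and bond orders are Wiberg bond orders in the IAO basis. What follows is electronic energy at B3LYP-D3(BJ)/def2-SVP in the gas phase wherever nothing else is named, with each barrier counted from the minimum at the reactant end of the path.

Where do C3 and C8 stand near the start of the stretch in which the bonds change? At 2% of the stretch of the path in which the bonds change the electronic energy at B3LYP-D3(BJ)/def2-SVP in the gas phase is 3.8 kcal/mol above the minimum at the reactant end of the path, with C3-C8 at 2.68 Å (bond order 0.10).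

Where does the transition state lie? The transition state lies at 58% of the stretch of the path in which the bonds change. And what is the state of C3-C8 at that point? At 58% of the stretch of the path in which the bonds change the electronic energy at B3LYP-D3(BJ)/def2-SVP in the gas phase is 11.0 kcal/mol above the minimum at the reactant end of the path, with C3-C8 at 2.10 Å (bond order 0.41).

How high is the barrier? The path has an 11.0 kcal/mol barrier in electronic energy above the minimum at the reactant end of the path at B3LYP-D3(BJ)/def2-SVP in the gas phase. Beside it stands a 9.0 kcal/mol barrier in electronic energy above the minimum at the reactant end of the path at ωB97M-V/def2-TZVP//B3LYP-D3(BJ)/def2-SVP in the gas phase.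

A sceptic wants that saddle point placed by the bonds themselves: how far have the bond changes come there? Judged by how far the bond changes have come, the transition state is early. The path runs in one stage.

At what point does the new bond reach the middle of its change? C3-C8 is half changed at 65% of the stretch of the path in which the bonds change.

And what does C3-C8 look like at the far edge of the stretch? At 99% of the stretch of the path in which the bonds change the electronic energy at B3LYP-D3(BJ)/def2-SVP in the gas phase is 1.0 kcal/mol below the minimum at the reactant end of the path, with C3-C8 at 1.59 Å (bond order 0.90). At 99% of that stretch the path is not yet at its end: the energy there lies 2.4 kcal/mol above the minimum at the product end of the path. The step as a whole has a reaction energy in electronic energy between the minima at the two ends of the path at B3LYP-D3(BJ)/def2-SVP in the gas phase that comes to -3.4 kcal/mol.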